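The bonds to be made and broken can be read from `C[C:1]([CH3:3])=[C:8](C)[C:9](C(F)F)=[O:2]>>C[C:1](=[CH2:3])/[C:8](C)=[C:9](/C(F)F)[OH:2]`: H3-O2 forms and H3-C3 breaks. H3 starts on the methyl carbon C3, which is joined to C1. C1 carries a second methyl group and is double-bonded to C8. C8 carries a methyl group of its own and is joined to the carbonyl carbon C9, whose oxygen is O2 and which also bears the difluoromethyl group. In the drawn product, C3-C1 rises to a double bond, C1-C8 drops to a single bond, C8-C9 rises to a double bond and C9-O2 drops to a single bond. As drawn, from left to right, this step is a [1,5] sigmatropic shift of hydrogen from a methyl group, cis to the carbonyl group, to the oxygen of an enone or enal, giving a dienol.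

The saddle point for this shift and the minima on both sides were optimised at B3LYP-D3(BJ)/def2-SVP in the gas phase, and every other level here is a single point on those structures. How high is the barrier to carrying H3 from C3 to O2? How far does that number differ from level to level, and what does the reaction energy come to? Unless something else is named, an energy here is an electronic energy at B3LYP-D3(BJ)/def2-SVP in the gas phase and a barrier is counted from the reactant at its lowest located minimum.

The shifts come first, taken one functional after another. With B3LYP-D3(BJ)/def2-SVP as the reference, B3LYP/6-31G(d)//B3LYP-D3(BJ)/def2-SVP gives a barrier, counted from the reactant at its lowest located minimum, that is 4.1 kcal/mol higher, in electronic energy in the gas phase. Turning to the next level, with B3LYP-D3(BJ)/def2-SVP as the reference, PBE0-D3(BJ)/def2-SVP//B3LYP-D3(BJ)/def2-SVP gives a barrier, counted from the reactant at its lowest located minimum, that is 1.6 kcal/mol lower, in electronic energy in the gas phase. A third functional enters here: with B3LYP-D3(BJ)/def2-SVP as the reference, ωB97M-V/def2-TZVP//B3LYP-D3(BJ)/def2-SVP gives a barrier, counted from the reactant at its lowest located minimum, that is 3.2 kcal/mol higher, in electronic energy in the gas phase. The last functional comes with two basis sets. On the first of them, with B3LYP-D3(BJ)/def2-SVP as the reference, ωB97X-D/def2-SVP//B3LYP-D3(BJ)/def2-SVP gives a barrier, counted from the reactant at its lowest located minimum, that is 2.0 kcal/mol higher, in electronic energy in the gas phase. On the second, with B3LYP-D3(BJ)/def2-SVP as the reference, ωB97X-D/def2-TZVP//B3LYP-D3(BJ)/def2-SVP gives a barrier, counted from the reactant at its lowest located minimum, that is 3.0 kcal/mol higher, in electronic energy in the gas phase.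

What are the barriers themselves? Level after level on the same structures (the saddle point and the minima on both sides, from B3LYP-D3(BJ)/def2-SVP), the barrier in electronic energy above the reactant at its lowest located minimum in the gas phase reads 25.8 kcal/mol at B3LYP-D3(BJ)/def2-SVP, 29.9 kcal/mol at B3LYP/6-31G(d), 24.2 kcal/mol at PBE0-D3(BJ)/def2-SVP, 29.0 kcal/mol at ωB97M-V/def2-TZVP, 27.8 kcal/mol at ωB97X-D/def2-SVP and 28.8 kcal/mol at ωB97X-D/def2-TZVP.

Now the reaction energies, in the same order of levels. The calculation assigns the step from `CC(C)=C(C)C(=O)C(F)F` to `C=C(C)/C(C)=C(\O)C(F)F` a reaction energy that comes to 9.5 kcal/mol in electronic energy between the reactant and the product, each at its lowest located minimum at B3LYP-D3(BJ)/def2-SVP in the gas phase. The first single point gives a reaction energy that comes to 13.8 kcal/mol in electronic energy between the reactant and the product, each at its lowest located minimum at B3LYP/6-31G(d)//B3LYP-D3(BJ)/def2-SVP in the gas phase. The next two give a reaction energy that comes to 8.8 kcal/mol in electronic energy between the reactant and the product, each at its lowest located minimum at PBE0-D3(BJ)/def2-SVP//B3LYP-D3(BJ)/def2-SVP in the gas phase and a reaction energy that comes to 8.0 kcal/mol in electronic energy between the reactant and the product, each at its lowest located minimum at ωB97M-V/def2-TZVP//B3LYP-D3(BJ)/def2-SVP in the gas phase. The remaining pair of single points gives a reaction energy that comes to 9.5 kcal/mol in electronic energy between the reactant and the product, each at its lowest located minimum at ωB97X-D/def2-SVP//B3LYP-D3(BJ)/def2-SVP in the gas phase and a reaction energy that comes to 8.7 kcal/mol in electronic energy between the reactant and the product, each at its lowest located minimum at ωB97X-D/def2-TZVP//B3LYP-D3(BJ)/def2-SVP in the gas phase.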